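The forecaster judged at a glance that the aldehyde would be a poor partner for an ordinary diene. The step as drawn is `Br[C:3]([CH:8]=[CH2:9])=[CH2:6].c1coc(C[CH:1]=[O:2])c1>>Br[C:3]1=[CH:8][CH2:9][C@@H:1](Cc2ccco2)[O:2][CH2:6]1`. As drawn, from left to right, this step is a hetero-Diels-Alder reaction of a diene with a heterodienophile. Partner A is `[CH2:9]=[CH:8][C:3](=[CH2:6])Br`, which bears C3, C6, C8 and C9, and partner B is `[O:2]=[CH:1]Cc1ccco1`, which bears C1 and O2. C9 bonds to C1 and C6 bonds to O2, so two bonds form and a six-membered ring closes. In the drawn product C8-C3 rises to a double bond, while C9-C8, C3-C6 and C1-O2 each drop to a single bond. The bromine stays on C3 and the furylmethyl group stays on C1.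

The forecaster reasoned that the aldehyde would have nothing beyond its own polarity to help it. It thought the furylmethyl group on C1 would be a saturated spacer with no conjugation to the carbonyl. The bromine on C3 should be a mild perturbation of the diene and nothing stronger. The forecaster expected an electronic cost from these partners, and it expected a further entropic penalty from bringing two molecules together. The forecaster argued that the diene terminus would be the nucleophilic end and that the carbonyl carbon would be the electrophilic site. It expected C9-C1 to be the shorter bond at the transition state. The forecaster reasoned that the oxygen lone pairs would not be the attacking partner, and it expected C6-O2 to stay noticeably longer. Both distances should still stand away from their final values, so the forecaster judged that the transition state would be central.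

Now for the calculation. The path runs in one stage. The saddle point belongs to the exo approach, its reacting atoms form a ring of six atoms, and it carries a single imaginary frequency of 549i cm-1. In that mode, C9-C1 makes up 60% of the stretching of the two forming bonds in the imaginary mode, and C6-O2 makes up 40% of the stretching of the two forming bonds in the imaginary mode.

How close have the new ends come at that point? The optimised structure has C9-C1 measuring 2.06 Å at the transition state. The forecast of 2.05 Å for C9-C1 is 0.01 Å shorter than the calculated value and counts as a hit. At the oxygen end the distance is C6-O2 measuring 2.02 Å. The forecast of 2.25 Å for C6-O2 is 0.23 Å longer than the calculated value. Once the ring has closed, the same two bonds stand at C9-C1 measuring 1.53 Å at the product end of the path and C6-O2 measuring 1.41 Å.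

Bond orders come next. By bond order is meant the Wiberg bond order in the IAO basis, by charge the IAO charge, at B3LYP-D3(BJ)/def2-SVP. The bond order of C6-O2 at the transition state, 0.36, is smaller than that of C9-C1, 0.46. C9-C1 stands at 46% of its change in bond order at the transition state, and C6-O2 stands at 37% of its change in bond order. On average the two forming bonds stand at 42% of their change in bond order. The bonds of the old framework are on the move as well. The diene carbons show a bond order of 1.39 for C8-C3, a bond order of 1.43 for C9-C8 and a bond order of 1.45 for C3-C6. The carbonyl shows a bond order of 1.45 for C1-O2. The blind forecast that the transition state would be central holds: this is a central transition state.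

Where does the charge go? Partner A has given up 0.18 e of charge at the transition state, and partner B has taken up 0.18 e of charge at the transition state. On C6 the charge runs from -0.29 e on C6 at the reactant end of the path to -0.13 e on C6 at the transition state. On C1 it runs from 0.28 e on C1 at the reactant end of the path to 0.16 e on C1 at the transition state.

That leaves the energy, the number a chemist planning a reaction cares about. For the energies, unless something else is named, barriers are counted from the separated molecules and given in free energy (harmonic, 1 atm), in the gas phase, at ωB97M-V/def2-TZVP//B3LYP-D3(BJ)/def2-SVP. The overall balance of the step is a reaction energy that comes to -11.5 kcal/mol in free energy (harmonic, 1 atm) between the separate, relaxed molecules of the two sides at ωB97M-V/def2-TZVP//B3LYP-D3(BJ)/def2-SVP in the gas phase. A change of medium is the next thing to try. At B3LYP-D3(BJ)/def2-SVP, in electronic energy, a conductor-like polarizable continuum model of acetonitrile in place of the gas phase raises the barrier, counted from the separated molecules, by 1.7 kcal/mol. For the other solvent, at B3LYP-D3(BJ)/def2-SVP, in electronic energy, a conductor-like polarizable continuum model of toluene in place of the gas phase moves the barrier, counted from the separated molecules, by 0.9 kcal/mol: the two values count as about the same.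

How high is the climb itself? Keeping the structures of the saddle point and of the minima on both sides as B3LYP-D3(BJ)/def2-SVP gave them, the barrier in free energy (harmonic, 1 atm) above the separated molecules in the gas phase is 35.5 kcal/mol at B3LYP-D3(BJ)/def2-SVP, 37.1 kcal/mol at M06-2X/6-31G(d), 33.8 kcal/mol at PBE0-D3(BJ)/def2-SVP, 41.8 kcal/mol at ωB97X-D/def2-TZVP and 40.9 kcal/mol at ωB97M-V/def2-TZVP. The blind forecast of 33.0 kcal/mol for the barrier in free energy (harmonic, 1 atm) above the separated molecules at ωB97M-V/def2-TZVP//B3LYP-D3(BJ)/def2-SVP in the gas phase lies 7.9 kcal/mol under the calculated value.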